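Two reactions are set side by side here, and they differ in one group. The diene `[CH2:6]=[CH:4][C:2](=[CH2:8])C#N` bears a cyano group on C2, the diene `C=CC(=C)C` a methyl group on that atom, and both meet the aldehyde `[O:9]=[CH:3]C1CC1`, whose C3 carries a cyclopropyl ring. The labelled step for the cyano member is `N#C[C:2]([CH:4]=[CH2:6])=[CH2:8].C1CC1[CH:3]=[O:9]>>N#C[C:2]1=[CH:4][CH2:6][C@@H:3](C2CC2)[O:9][CH2:8]1`. Two new bonds form, C6-C3 and C8-O9, and a ring of six atoms closes. C4-C2 rises to a double bond, while C2-C8, C6-C4 and C3-O9 each drop to a single bond. The varied group therefore sits on an atom that finds no new partner but changes both of its bonds within the diene. C2 stands directly next to C8, which gains the bond to oxygen, and two bonds away from C6, which gains the bond to carbon.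

What does this one exchange do to the barrier? Does it touch C8-O9 and C6-C3 alike, or one of them in particular? For the energies, the level is ωB97M-V/def2-TZVP//B3LYP-D3(BJ)/def2-SVP in the gas phase and the energies are given in electronic energy, unless something else is named; a barrier is counted from the separated molecules. With the group on C2 exchanged, from the methyl member to the cyano member the barrier in electronic energy above the separated molecules at ωB97M-V/def2-TZVP//B3LYP-D3(BJ)/def2-SVP in the gas phase goes down by 3.2 kcal/mol, from 31.6 kcal/mol to 28.4 kcal/mol.

In both members the reacting atoms form a ring of six atoms at the transition state, with an exo shape. As for its place on the path, the transition state is central in both members. The group stands next to C8. How long is C8-O9 in each structure? In the calculation, C8-O9 at the transition state of the methyl member, 2.00 Å, is longer than that bond at the transition state of the cyano member, 1.89 Å. Bond orders come in next: the bond orders are of Wiberg's kind, in the IAO basis, at B3LYP-D3(BJ)/def2-SVP. On the oxygen side, the share of its change in bond order that C8-O9 has made at the transition state of the methyl member, 38%, is smaller than that at the transition state of the cyano member, 44%.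

At the other end of the diene lies C6, with C3 of the aldehyde as its partner. What has become of C6-C3? In the optimised structures, C6-C3 at the transition state of the methyl member, 2.09 Å, is shorter than that bond at the transition state of the cyano member, 2.19 Å. On the carbon side, the share of its change in bond order that C6-C3 has made at the transition state of the cyano member, 38%, is smaller than that at the transition state of the methyl member, 45%.

The step ends at the ring `N#CC1=CC[C@@H](C2CC2)OC1` in the cyano member and at `CC1=CC[C@@H](C2CC2)OC1` in the methyl member. For these two ends, the reaction energy in electronic energy between the separate, relaxed molecules of the two sides at ωB97M-V/def2-TZVP//B3LYP-D3(BJ)/def2-SVP in the gas phase for the cyano member, -25.9 kcal/mol, is lower than that for the methyl member, -24.7 kcal/mol. For the two transition states, the barrier in electronic energy above the separated molecules at B3LYP-D3(BJ)/def2-SVP in the gas phase for the cyano member, 23.3 kcal/mol, is lower than that for the methyl member, 26.3 kcal/mol.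

Does a bond length at the transition state go along with the barrier here?

In this pair the lower barrier in electronic energy above the separated molecules at ωB97M-V/def2-TZVP//B3LYP-D3(BJ)/def2-SVP in the gas phase goes with the longer C6-C3 distance at the transition state.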